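Take the two reactants as drawn. In `C[C:6]#[N+:8][S-:5]` a methyl group sits on C6, N8 carries a formal plus, and S5 carries a formal minus at the end of this three-atom unit. In `CC/[CH:1]=[CH:7]/C=O` the two alkene carbons are C1, which bears an ethyl group, and C7, which bears a formyl group. The whole reaction as drawn is `C[C:6]#[N+:8][S-:5].CC/[CH:1]=[CH:7]/C=O>>CC[C@H:1]1[S:5][N:8]=[C:6](C)[C@@H:7]1C=O`. The two new bonds are C6-C7 and S5-C1. C7-C1 drops to a single bond, and C6-N8 goes from triple to double as drawn. The product, `CC[C@H]1SN=C(C)[C@@H]1C=O`, is a neutral five-membered ring with sulfur and nitrogen side by side.

The methyl member has that methyl on C6. The hydrogen member carries hydrogen there in its place, as in `[CH:6]#[N+:8][S-:5]`, and its alkene is the same. The change sits right on an atom that gains a bond.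

One would expect the methyl to donate density into the three-atom unit, which should strengthen its interaction with the formyl-bearing alkene slightly. A methyl on C6 should also get in the way of the formyl group on C7 as the two carbons bond, and it should make C6 harder to reach. The forecaster reasoned that the methyl would stabilise the three-atom unit as well. The forecaster concluded that these last effects would outweigh the electronic help. It expected the hydrogen member to have the lower barrier and guessed a size for the gap.

Energies are given in electronic energy at ωB97M-V/def2-TZVP//B3LYP-D3(BJ)/def2-SVP in the gas phase, unless something else is named, and a barrier is counted from the separated molecules. The blind forecast that the hydrogen member would have the lower barrier does not hold: the barrier in electronic energy above the separated molecules at ωB97M-V/def2-TZVP//B3LYP-D3(BJ)/def2-SVP in the gas phase for the hydrogen member, 6.3 kcal/mol, is higher than that for the methyl member, 4.4 kcal/mol. On the size of the gap, the blind forecast of 1.5 kcal/mol for the gap by which the hydrogen member would lie below the other, both barriers taken in electronic energy above the separated molecules at ωB97M-V/def2-TZVP//B3LYP-D3(BJ)/def2-SVP in the gas phase, came out 3.4 kcal/mol too large. Going from hydrogen to methyl on C6, the barrier in electronic energy above the separated molecules at ωB97M-V/def2-TZVP//B3LYP-D3(BJ)/def2-SVP in the gas phase of the methyl member lies 1.9 kcal/mol below that of the hydrogen member.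

What do the two transition states look like? The bond orders are of Wiberg's kind, in the IAO basis, at B3LYP-D3(BJ)/def2-SVP. The transition state is early in both members.

The group sits on C6. The next bond to ask about is C6-C7. The two members are about the same in the mean share of their change in bond order that the two forming bonds have made and the share of its change in bond order that C6-C7 has made, all at the transition state.

The bond at the sulfur end is S5-C1, and the share of its change in bond order that S5-C1 has made at the transition state of the methyl member, 36%, is larger than that at the transition state of the hydrogen member, 29%. At the transition state of the hydrogen member, S5-C1 and C6-C7 are about equally far along.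

Now the evenness of the two forming bonds: the synchronicity at the transition state of the hydrogen member, 0.94, is larger than that at the transition state of the methyl member, 0.85.

The step ends at the ring, and the reaction energy in electronic energy between the separate, relaxed molecules of the two sides at ωB97M-V/def2-TZVP//B3LYP-D3(BJ)/def2-SVP in the gas phase for the hydrogen member, -48.4 kcal/mol, is lower than that for the methyl member, -45.7 kcal/mol.

In a second set of energies, the barrier in electronic energy above the separated molecules at B3LYP-D3(BJ)/def2-SVP in the gas phase for the methyl member, -0.1 kcal/mol, is lower than that for the hydrogen member, 2.4 kcal/mol.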